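The forecaster thought of a sigmatropic shift as soon as it saw the structures. I start from the same drawing, `C[Si](C)(C)[C@@H:9]([O:2][CH:3]=[CH2:6])[CH:5]=[CH2:4]`. O2 sits between C9 and the vinyl carbon C3. C9 also carries the trimethylsilyl group and the vinyl group made of C5 and C4. The product is `C[Si](C)(C)/[CH:9]=[CH:5]\[CH2:4][CH2:6][CH:3]=[O:2]`. I read off the changes one at a time. O2-C9 breaks. C6-C4 forms. C3-O2 rises to a double bond, and the oxygen ends as an aldehyde. C9-C5 rises to a double bond. C6-C3 drops to a single bond. C5-C4 drops to a single bond. Six atoms take part, and they close a ring of six at the transition state. Its shape is a boat.

Now the forecast, step by step. The forecaster reasoned that the parent rearrangement of this kind already asks for a moderately high climb. It expected the boat to cost extra over a chair, because it pictured eclipsing between the two fragments and poorer overlap. The forecaster thought that the silicon next to C9 could ease the loss of the bond to oxygen slightly. It expected the size of the silyl group in the boat to offset that help. On the geometry, the forecaster expected the carbon-oxygen bond to be stretched while the new carbon-carbon bond would still be long. It reasoned that breaking should run ahead of making when the leaving atom is oxygen, and that the silyl group would help to loosen that bond. The forecaster judged that both bonds would stand roughly midway between their two ends, so it guessed a central transition state.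

I turn to the calculation, geometry to begin with. The breaking bond starts from an O2-C9 distance of 1.43 Å at the reactant end of the path. The new bond will finish at a C6-C4 distance of 1.53 Å at the product end of the path. Between these ends, the calculation gives a saddle point with 2.51 Å for C6-C4 and 2.04 Å for O2-C9 at the transition state. It has a single imaginary frequency of 348i cm-1.

How far has each bond gone? I need a convention here: the charges are IAO charges and the bond orders are of Wiberg's kind, in the IAO basis, at B3LYP-D3(BJ)/def2-SVP. The calculation finds that O2-C9 has made 61% of its change in bond order at the transition state, and that C6-C4 has made 25% of its change in bond order. On the sequence, along the path O2-C9 changes before C6-C4. As for the shape of the path, the path has a single stage. The calculation also gives a synchronicity of 0.58 at the transition state.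

What happens to the charge on oxygen? The calculation has O2 with a charge of -0.34 e at the reactant end of the path. At the saddle point it has O2 with a charge of -0.44 e at the transition state.

Now the energy. The convention comes in once: barriers are counted from the reactant at its lowest located minimum; unless something else is named they are given in electronic energy, in the gas phase, at ωB97M-V/def2-TZVP//B3LYP-D3(BJ)/def2-SVP. The calculation gives a barrier of 36.0 kcal/mol in electronic energy above the reactant at its lowest located minimum at ωB97M-V/def2-TZVP//B3LYP-D3(BJ)/def2-SVP in the gas phase. For the whole step it gives a reaction energy of -19.0 kcal/mol in electronic energy between the separate, relaxed molecules of the two sides at ωB97M-V/def2-TZVP//B3LYP-D3(BJ)/def2-SVP in the gas phase.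

I go through the guesses one by one. On the breaking bond: the blind forecast of 1.95 Å for O2-C9 at the transition state came out 0.09 Å too short, which counts as a hit. On the forming bond: the forecast of 2.30 Å for C6-C4 came out 0.21 Å too short. On the place of the saddle point: the blind forecast that the transition state would be central holds: the saddle point is central. On the height of the climb: the blind forecast of 31.5 kcal/mol for the barrier in electronic energy above the reactant at its lowest located minimum at ωB97M-V/def2-TZVP//B3LYP-D3(BJ)/def2-SVP in the gas phase came out 4.5 kcal/mol too low.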